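`C[S@:2](=[O:1])[C:6]1([CH2:8]C#N)CCCCC1`

H8-O1, H8-C8 and C6-S2 are the bonds to be made and broken in `C[S@:2](=[O:1])[C:6]1([CH2:8]C#N)CCCCC1>>C[S:2][OH:1].N#C[CH:8]=[C:6]1CCCCC1`. As drawn, from left to right, this step is a sulfoxide syn elimination. The reactant `C[S@:2](=[O:1])[C:6]1([CH2:8]C#N)CCCCC1` is a sulfoxide built on a cyclohexane ring. Its sulfur, S2, carries a methyl group, the oxygen O1, drawn with a double bond, and the ring carbon C6, and S2 is drawn as a stereocentre. C6 bears no hydrogen: besides S2 it holds two ring carbons and the side-chain carbon C8. C8 is a methylene carbon bearing the cyano group and two hydrogens, one of which is H8. H8 passes from C8 to O1: H8-C8 breaks and H8-O1 forms. C6-S2 also breaks, and C8-C6 rises to a double bond. Two molecules result. In `C[S:2][OH:1]`, S2 holds the methyl group and O1 by single bonds, and O1 holds the former H8. In the alkene `N#C[CH:8]=[C:6]1CCCCC1`, the ring carbon C6 is joined by the new double bond to C8, which bears the cyano group and one hydrogen. Barriers are told in electronic energy, at B3LYP-D3(BJ)/def2-SVP; every barrier is taken from the reactant at its lowest located minimum; nothing was optimised in a solvent model: the gas-phase geometries are kept, and the energy in such a model is computed on them as they are. The barrier of this step is 18.5 kcal/mol in the gas phase, 18.7 kcal/mol in a conductor-like polarizable continuum model of acetonitrile; the shift with the change of medium is +0.2 kcal/mol. Taking the 127 counted steps of the class together, the median shift of the barrier is +2.0 kcal/mol; eight of ten lie between +0.8 kcal/mol and +3.0 kcal/mol; this step is not one of the counted; it lies below that span. Should a further step of the class come up, the class's rule gives that step's barrier in the conductor-like model of acetonitrile as the one in the gas phase plus 2.0 kcal/mol, the margin being 1.2 kcal/mol, the farthest that the span runs from its median; the margin is as wide as the shift scatters in the class and says nothing of a model's accuracy; with 1.2 kcal/mol of margin on 2.0 kcal/mol, eight cases of ten share the sign of the shift, while its size runs from +0.8 kcal/mol to +3.0 kcal/mol: which way is settled, how far is not. Taking this step as the case, 18.5 kcal/mol plus 2.0 kcal/mol is 20.5 kcal/mol; the calculation in the conductor-like model of acetonitrile gives 18.7 kcal/mol; the gap, 1.8 kcal/mol, lies outside the margin; the barrier in the gas phase, left as it is, lies 0.2 kcal/mol from the value computed in the conductor-like model of acetonitrile: nearer than the rule's estimate. On the same geometries the more reliable ωB97M-V/def2-TZVP gives this step a gas-phase barrier of 29.8 kcal/mol.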